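Which atoms join when this nitrone meets this imine, and what does the product look like?

Start with the groups on the reacting atoms in the drawing, `CC[N+:2](=[CH2:8])[O-:1].C/[CH:3]=[N:5]/C>>CC[N:2]1[CH2:8][N:5](C)[C@@H:3](C)[O:1]1`. As drawn, from left to right, this step is a 1,3-dipolar cycloaddition of a nitrone to an imine. In the nitrone, `[CH2:8]=[N+:2]([O-:1])CC`, N2 carries an ethyl group and a formal positive charge, O1 on it carries a formal negative charge, and C8 is a methylene end, double-bonded to N2. In the imine, `C/[CH:3]=[N:5]/C`, C3 carries a methyl group and one hydrogen, and N5, double-bonded to C3, carries a methyl group. The product, `CC[N:2]1[CH2:8][N:5](C)[C@@H:3](C)[O:1]1`, is a neutral ring of five atoms holding one oxygen and two nitrogens. On the product side, C8-N5 is a new bond and O1-C3 is a new bond. C8-N2 drops to a single bond, and N5-C3 drops to a single bond. The formal charges on N2 and O1 are gone. C3, bearing O1, N5, its methyl group and its hydrogen, is a stereocentre, drawn with one configuration.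

Reaction energies are differences between the separate, relaxed molecules of the two sides; the energies are electronic, in the gas phase; the two levels differ in how the energy is computed, not in the structures: the geometries are those of B3LYP-D3(BJ)/def2-SVP. At B3LYP-D3(BJ)/def2-SVP this step's reaction energy is -22.8 kcal/mol; at ωB97M-V/def2-TZVP it is -25.8 kcal/mol; the shift is -3.0 kcal/mol. For this class (73 counted steps), the median shift is -2.9 kcal/mol, with eight of ten between -5.4 kcal/mol and -1.5 kcal/mol; this step, one of those counted, lies inside that span. As to a further step of the class, the reaction energy at ωB97M-V/def2-TZVP is estimated as the one at B3LYP-D3(BJ)/def2-SVP less 2.9 kcal/mol, give or take 2.5 kcal/mol (how far that span reaches from its median); that margin is on the change of level alone. On this step: -22.8 kcal/mol less 2.9 kcal/mol gives -25.7 kcal/mol, against -25.8 kcal/mol at ωB97M-V/def2-TZVP; the two values lie 0.1 kcal/mol apart, inside the margin.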